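Student: Which bonds change in this step, and how high is its barrier: `[CH:9](=[CH2:2])COc1[c:6]cc(c(c(c1=O)O)O)-c1ccc(C#N)cc1>>[CH2:2][C@@H:9]1COc2[c:6]1cc(c(O)c(O)c2=O)-c1ccc(cc1)C#N`?

Tutor: C9-C6 forms, and it is the one new bond as drawn. No bond breaks. C2-C9 is a double bond in the reactant and drops to a single bond in the product. The reaction is a five-membered ring closure by an aryl radical on an allyl group.

Now look at what sits around the reacting atoms. The ring that carries the radical has seven atoms. C6 bears no hydrogen and carries the radical. On one side of C6 lies a ring carbon with a hydrogen, and next to that the carbon bearing the cyanophenyl group. On the other side lies the ring carbon that holds the ether oxygen. From that oxygen a methylene group leads to C9, and C9 bears C2, a methylene end. In the product C2 carries the radical and stands outside the new ring.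

So, two questions about the transition state. How far apart are C9 and C6 there? How long is C2-C9 there? The transition state has a C9-C6 separation of 2.45 Å in the transition state, alongside C2-C9 at 1.33 Å at the saddle point. The optimised structures on either side have C2-C9 of length 1.32 Å in the path's first minimum and C2-C9 at 1.48 Å at the path's end. The new bond stands as C9-C6 at 1.53 Å at the product end.

Now to your second question, how high the barrier is, and where the step finishes. For the energies, we take the setting: gas-phase electronic energy, with barriers measured from the minimum on the reactant side. The geometries and energies were obtained with OrbMol v2 (a neural network potential). This step has a barrier that comes to 1.2 kcal/mol. Its balance is a reaction energy that comes to -31.6 kcal/mol between the path's two minima. The path was traced from one starting conformer. The potential approximates ωB97M-V in def2-TZVPD.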